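Let us read the drawing of the reactant `C[NH:8]C[C:6](C)(N)[CH2:9]O` before anything else. N8 is a secondary amine nitrogen: it bears a methyl group, the hydrogen H8 and a methylene group, and that methylene is bonded to C6. C6 has no hydrogen; it bears a methyl group, an amino group, the methylene just named and C9. C9 is a methylene carbon with a hydroxyl group on it. The products are `C[N:8]1C[C:6]1(C)N` and `O[CH3:9]`.

Which bonds have to change? N8-H8 breaks and C6-C9 breaks. C6-N8 forms, so a ring of three atoms closes from N8, the methylene carbon and C6. C9-H8 forms, and C9 goes off with its hydroxyl group as the second product. The four reacting atoms N8, H8, C9 and C6 make a ring of four atoms at the transition state.

What would one say from the structures alone? A forecaster who saw only the drawings expected a four-membered array with a migrating hydrogen to demand bond angles that the atoms do not like. It reasoned that the amino and methyl groups on C6 could let that carbon carry positive character, and that the hydroxyl group on C9 could take up some negative charge. The forecaster judged that these helps could not undo the geometric penalty, so it expected a very high barrier. For the saddle point the forecaster pictured the carbon-carbon bond as largely severed, and it pictured the hydrogen as closer to nitrogen than to carbon. Counted by change in bond order, the carbon-carbon cleavage should then be the more advanced of the two breaking bonds.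

Now we put the picture at the saddle point beside that. The calculation gives C9-H8 at 1.31 Å and C6-N8 at 2.48 Å and N8-H8 at 1.40 Å and C6-C9 at 2.55 Å at the transition state. The forecaster's guess that the hydrogen would be closer to nitrogen than to carbon does not hold. On the breaking bond to hydrogen: the forecast of 1.25 Å for N8-H8 is 0.15 Å shorter than the calculated value and counts as a hit. On the breaking carbon-carbon bond: the forecast of 2.15 Å for C6-C9 is 0.40 Å shorter than the calculated value.

How far has each bond come? A word on terms: by bond order is meant the Wiberg bond order in the IAO basis, by charge the IAO charge, at B3LYP-D3(BJ)/def2-SVP on the data set's geometries. For the two breaking bonds, C6-C9 has made 79% of its change in bond order at the transition state, and N8-H8 has made 59% of its change in bond order. On this pair: the blind forecast that C6-C9 would be further along than N8-H8 at the transition state holds: at the transition state, C6-C9 is further along than N8-H8. For the two forming bonds, C9-H8 has made 57% of its change in bond order at the transition state, and C6-N8 has made 14% of its change in bond order. The hydrogen sits between its two partners, and at the transition state, N8-H8 and C9-H8 are about equally far along. For the ring closure we note that C6-C9 is further along than C6-N8 at the transition state. Where does the charge sit on the two carbons that part? The calculation puts 0.23 e on C6 at the transition state and -0.26 e on C9. Over all four bonds, the four forming and breaking bonds have made 52% of their change in bond order on average, and the transition state is central.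

Only now do we ask how high this lies. Our convention: unless something else is named, an energy here is an electronic energy at B3LYP-D3/TZVP in the gas phase, and a barrier is counted from the reactant as the data set optimised it on its own. The energies are the RGD1 data set's own, at B3LYP-D3/TZVP; the set assigned the saddle point to this reaction with a trained classifier and reports no path followed from it at a DFT level; bond orders and charges are ours, at B3LYP-D3(BJ)/def2-SVP on the data set's geometries. The calculation gives a barrier of 85.1 kcal/mol in electronic energy at B3LYP-D3/TZVP in the gas phase (above the reactant as the data set optimised it on its own). On the height: the blind forecast of 62.0 kcal/mol for the barrier in electronic energy at B3LYP-D3/TZVP in the gas phase (above the reactant as the data set optimised it on its own) lies 23.1 kcal/mol under the calculated value. How do the two sides compare? The calculation gives a 34.3 kcal/mol reaction energy in electronic energy at B3LYP-D3/TZVP in the gas phase (between the molecules of the two sides, each as the data set optimised it on its own). For the way back, from the three-membered ring and its partner, it gives a 50.9 kcal/mol reverse barrier in electronic energy at B3LYP-D3/TZVP in the gas phase (above the separate products, each as the data set optimised it on its own).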